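Start with what the forecaster could see: the two structures, the bonds that change and the question asked. What it could not see was any computed number. Here is the step as drawn, so you can read along: `C/[N:5]=[C:8](\c1ccc(-c2ccc(F)cc2)cc1)[N:6]=[N+:9]=[N-:4]>>C[n:5]1[c:8](-c2ccc(-c3ccc(F)cc3)cc2)[n:6][n:9][n:4]1`. The step drawn here, read from left to right, is an azide-tetrazole ring closure.

What can you read off the drawing? On the left, N5 carries the methyl group and a double bond to C8. C8 also carries the biphenyl group, with the fluorine on its outer ring, and a single bond to N6. N6, N9 and N4 make up the azide group, with a formal plus charge on N9 and a formal minus charge on N4. On the right, N5 and N4 are bonded. N5-N4 is the new bond, and it closes the ring. The product holds a five-membered ring.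

So what did the forecaster make of this? The forecaster reasoned that the lone pair on N5 would attack N4. It expected the methyl group to make N5 a better nucleophile. The forecaster assumed that the lone pair already pointed toward the azide group. It expected a small cost for folding the azide group toward N5. The biphenyl group should conjugate with the imine and raise the barrier a little. The forecaster judged such ring closures easy by nature, and it concluded that the barrier should be modest. How would the saddle point look? The forecaster reasoned that the step would be strongly downhill, and it concluded that the transition state would come early. N5-N4 should still be long there, well above its final value in the ring.

Now to the calculation, and to the height of the climb. One convention applies from here on: unless something else is named, an energy here is an electronic energy at ωB97M-V/def2-TZVP on geometries from B3LYP-D3(BJ)/def2-SVP in the gas phase, and a barrier is counted from the reactant at its lowest located minimum. For this closure the calculation gives a 13.8 kcal/mol barrier in electronic energy above the reactant at its lowest located minimum at ωB97M-V/def2-TZVP//B3LYP-D3(BJ)/def2-SVP in the gas phase. The blind forecast of 17.0 kcal/mol for the barrier in electronic energy above the reactant at its lowest located minimum at ωB97M-V/def2-TZVP//B3LYP-D3(BJ)/def2-SVP in the gas phase came out 3.2 kcal/mol too high.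

And the energy of the whole step? Between the two sides there is a -23.3 kcal/mol reaction energy in electronic energy between the separate, relaxed molecules of the two sides at ωB97M-V/def2-TZVP//B3LYP-D3(BJ)/def2-SVP in the gas phase.

What lies between them? The optimised saddle point has a single imaginary frequency of 283i cm-1. Along the route from reactant to product, the path runs in one stage.

Next, look at N5-N4 itself. The optimised structure has N5-N4 measuring 2.20 Å at the transition state. The forecast of 2.05 Å for N5-N4 came out 0.15 Å too short, which counts as a hit. The finished ring has N5-N4 measuring 1.35 Å at the product end of the path.

How far have the electrons moved by the saddle point? The bond orders are of Wiberg's kind, in the IAO basis and the charges are IAO charges, at B3LYP-D3(BJ)/def2-SVP. Take the two atoms that join. In the open form you find N5 with a charge of -0.32 e at the reactant end of the path, along with N4 with a charge of -0.13 e. The saddle point then carries N5 with a charge of -0.25 e at the transition state, along with N4 with a charge of -0.08 e.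

Now go round the chain, bond by bond. At the saddle point you meet N5-N4 with a bond order of 0.32, next to N9-N4 with a bond order of 2.21. Around the carbon, the calculation has N5-C8 with a bond order of 1.73, and then C8-N6 with a bond order of 1.08. For the ring-closing bond, N5-N4 has made 23% of its change in bond order. That brings you to the position of the saddle point on the path: the blind forecast that the transition state would be early holds: the saddle point is early.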